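Bonds to make and break in `c1ccc([C:2]2=[CH:11][CH:12]=[CH:13][CH2:9][CH2:1]2)nc1.Cl[C:10]#[CH:6]>>c1ccc(-[c:2]2[cH:1][cH:9][cH:13][cH:12][cH:11]2)nc1.Cl[CH:10]=[CH2:6]`: H9-C6 and H1-C10 form, H9-C9 and C1-H1 break. The step drawn here, read from left to right, is a transfer of two hydrogens from a cyclohexadiene to an alkyne, drawn as one step. The cyclohexadiene `[CH:12]1=[CH:13][CH2:9][CH2:1][C:2](c2ccccn2)=[CH:11]1` is a six-membered carbon ring, and going round it the atoms run C2, C11, C12, C13, C9, C1. The ring holds two double bonds, C2-C11 and C12-C13, in conjugation. C9 and C1 are neighbouring methylene carbons, the two saturated atoms of the ring, and each gives up one hydrogen: H9 from C9, H1 from C1. C2 carries the ring's one substituent, a pyridine ring joined through the carbon next to its nitrogen. Note for later: C1 is the methylene carbon bonded directly to C2, while C9 is bonded to C13, which bears only a hydrogen. The alkyne `[CH:6]#[C:10]Cl` is chloroacetylene, with a triple bond C6-C10; C10 bears the chlorine and C6 bears a hydrogen. H9 lands on C6 and H1 lands on C10, so the carbon with the chlorine receives the hydrogen from the methylene carbon next to C2. What is new on the product side: `[cH:13]1[cH:9][cH:1][c:2](-c2ccccn2)[cH:11][cH:12]1` has a benzene ring in place of the cyclohexadiene, with one hydrogen on each of C1 and C9, and `[CH2:6]=[CH:10]Cl` is chloroethene, with C6-C10 now a double bond, C10 bearing chlorine and the former H1, and C6 bearing the former H9 and its original hydrogen. The geometries come from B3LYP-D3(BJ)/def2-SVP; the barriers, electronic energies in the gas phase, count from the separated molecules. Between B3LYP/def2-SVP and B3LYP-D3(BJ)/def2-SVP this step's barrier moves by -6.5 kcal/mol: from 27.3 kcal/mol to 20.8 kcal/mol. The moves of 46 steps computed alike in its class have the median -5.3 kcal/mol; between -6.9 kcal/mol and -4.4 kcal/mol fall eight of ten moves: this step lies inside that span. What carries over to a next step computed alike is the barrier at B3LYP/def2-SVP plus the class's median, with an allowance of 1.6 kcal/mol, as an estimate of the barrier at B3LYP-D3(BJ)/def2-SVP: eight of ten or more of the counted steps lay inside. With nothing added this step's barriers at B3LYP/def2-SVP and at B3LYP-D3(BJ)/def2-SVP lie 6.5 kcal/mol apart; the class's median added gives a sum of 22.0 kcal/mol, 1.2 kcal/mol away: within the allowance. The 46 steps counted include this step. This step's barrier is better taken from ωB97M-V/def2-TZVP, which on the same geometries gives 31.9 kcal/mol.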